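How high is the barrier to carrying one ring of this biaryl past the other?

`C1(CCN(Cc2[c:10]([OH:7])[c:4]([cH:2]c(c2)CC=C)-[c:8]2[cH:6]c(CC=C)cc[c:1]2[O:3]C)CC1)N`

Two benzene rings are joined by the bond C8-C4, the moving part, and each ring carries an allyl group. The ring of C4 also carries a methylene group leading to the nitrogen of a piperidine, and that six-membered ring bears an amino group. No bond forms or breaks: this is a biaryl-type turn through the plane. Next to the axis, C10 bears a hydroxy group, C2 bears a hydrogen, C1 bears a methoxy group and C6 bears a hydrogen. OrbMol v2 (a neural network potential) provided both energies and geometries.

The forecaster, shown only the drawing and the motion, took the flat form at the top as the anti arrangement, with the two oxygens on opposite sides, where O3 met H2 and the phenol oxygen met H6. No oxygen met oxygen and no large group met anything, which marked this as the easy passage. Oxygen seemed small and its contact with an aromatic hydrogen seemed partly relieved by a weak attraction, so the forecaster placed the cost mainly in bending and splaying the two ring-to-substituent bonds and stretching the central bond, offset by a gain in conjugation. That pointed to a barrier well above plain biphenyl yet far below anything that would hold the rings apart. The forecaster gave the phenol hydrogen to the piperidine nitrogen on its other flank as the stronger hydrogen bond, leaving the phenol oxygen electron-rich, with lone pairs aimed at the other ring and slightly repelling O3. That kept the start well twisted, a little beyond the usual biphenyl value. The methoxy methyl was left in its ring plane, pointing away from the biaryl bond, and the allyl groups were judged too remote to matter.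

At the top C1 faces C2 and C6 faces C10. At the top the angle between the two ring planes comes to 1°; it is about 55° at the outset and about 55° at the finish. The forecast of 60° for the twist at the start was about 5° too wide. Where C1 passes C2, O3···H2 closes to 1.94 Å at the top. Where C6 passes C10, the nearest approach is H6···O7 at 1.92 Å. C8-C4 passes from 1.49 Å through 1.51 Å at the top to 1.49 Å. The measure is gas-phase electronic energy, from the starting minimum, if nothing else is said. The calculation gives this passage a barrier of 8.2 kcal/mol in electronic energy. The barrier rests on one starting conformer. On the barrier in electronic energy the forecaster named 6.5 kcal/mol, which is 1.7 kcal/mol too low. The potential mimics ωB97M-V/def2-TZVPD. The same passage also has a barrier of 9.2 kcal/mol in free energy at 298 K, low modes after Grimme. End minus start is 0.1 kcal/mol in electronic energy, too little to call one the lower. Only this passage was computed, not the one that brings C1 past C10.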